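`CO[B:3](OC)[CH2:7][CH:4]=[CH2:8].FC(F)(F)[CH:2]=[O:9]`

Which molecules stand on each side of this step, and which bonds between labelled atoms are new or gone on the product side? Two methoxy groups and an allyl chain, bound through its methylene carbon C7, sit on boron B3, and a trifluoromethyl group sits on the aldehyde carbon C2, which is double-bonded to O9: `CO[B:3](OC)[CH2:7][CH:4]=[CH2:8].FC(F)(F)[CH:2]=[O:9]>>CO[B:3](OC)[O:9][C@@H:2](C(F)(F)F)[CH2:8][CH:4]=[CH2:7]`. As drawn, from left to right, this step is an allylboration of an aldehyde. The left side holds two molecules, the boron compound `[CH2:8]=[CH:4][CH2:7][B:3](OC)OC` and the aldehyde `[O:9]=[CH:2]C(F)(F)F`. In the boron compound, C4 is joined to C7 by a single bond and to the methylene end C8 by a double bond. The right side holds one molecule, the borate ester `[CH2:7]=[CH:4][CH2:8][C@@H:2]([O:9][B:3](OC)OC)C(F)(F)F`. Two bonds are new there: C8-C2 forms, joining the methylene end of the allyl chain to the aldehyde carbon, and B3-O9 forms, joining boron to the aldehyde oxygen. One bond is gone: C7-B3 breaks. As drawn, O9-C2 drops to a single bond, C8-C4 drops to a single bond, and C4-C7 rises to a double bond. The allyl chain is attached to C2 through C8, the end opposite the carbon that held boron. C7 is now the methylene end of the double bond. C2 bears four different groups on the product side and is drawn with a defined configuration. Both reaction energies are differences between the separate, relaxed molecules of the two sides, product side less reactant side; in this class two molecules become one; energies, geometries and harmonic frequencies alike come from B3LYP-D3(BJ)/def2-SVP, gas phase; each species counts as an ideal gas at 1 atm, 298.15 K. The electronic reaction energy of this step, -56.7 kcal/mol, becomes -40.0 kcal/mol in free energy: the correction amounts to +16.7 kcal/mol. +13.5 kcal/mol is the entropy term by itself: two freely moving molecules have become one, which trades translation and rotation for vibration; zero-point energy and thermal enthalpy make up the other +3.2 kcal/mol of the correction. Over all 22,021 computed steps in which two molecules become one, whatever their class, none larger than 28 non-hydrogen atoms, around a median of +18.1 kcal/mol, four in five of the corrections lie from +16.1 kcal/mol to +19.7 kcal/mol; for a step whose class is not counted, that gives: electronic reaction energy plus 18.1 kcal/mol, margin 2.0 kcal/mol. That margin comes from the classes counted, most of them cycloadditions, and does not hold for every class: many steps that join two molecules add only about 15 kcal/mol. Counting this class alone, 98 steps give a median correction of +16.9 kcal/mol, four in five between +15.9 kcal/mol and +18.5 kcal/mol; the step told here stands inside that range. The class's rule gives a further step's reaction energy in free energy as its electronic reaction energy plus 16.9 kcal/mol, give or take 1.6 kcal/mol (how far that range reaches from its median); neither margin says how accurate a reaction energy is at this level: each measures the spread of the correction. On this step the coarser rule gives -38.6 kcal/mol against -40.0 kcal/mol computed: 1.4 kcal/mol apart, inside the coarser rule's margin of 2.0 kcal/mol. Worked with the class's median, -56.7 kcal/mol plus 16.9 kcal/mol comes to -39.8 kcal/mol, 0.2 kcal/mol from the computed -40.0 kcal/mol, inside the class's margin of 1.6 kcal/mol; of the two the class's rule lands nearer.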